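Here is the board, and we all start from the same drawing: `FC(F)(F)c1cccc[c:1]1[N+:4]#[C-:6]>>FC(F)(F)c1cccc[c:1]1[C:6]#[N:4]`.

The step drawn here, read from left to right, is a rearrangement of an isocyanide to a nitrile.

The first thought that comes with this drawing is the forecaster's: it pictured C1 moving across from N4 to C6 and bridging both ends of the triple bond on the way.

Let us read the drawing slowly before we go on. On the left, the ring carbon C1 carries N4, and N4 is triply bonded to C6. On the right, C1 carries C6, and C6 is triply bonded to N4. A trifluoromethyl group stands on the ring carbon next to C1. C1-C6 forms and C1-N4 breaks, while C6 and N4 stay joined on both sides.

How high should the climb be, with only this drawing to go on? The forecaster reasoned that C1 would have to span a short triple bond and that the lone pair on C6 would have to become the new bond. It thought the ring could lend some help through its pi system. It expected the bridged geometry to outweigh that help. The forecaster judged the trifluoromethyl group to be strongly withdrawing by induction. It expected that group to destabilise any positive character at C1. It also expected the group's place beside C1 to hinder the swing of the isocyano unit. The forecaster concluded that both effects would push the barrier slightly above that of an unsubstituted aryl isocyanide.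

And the transition state? The forecaster pictured the isocyano unit lying side-on to C1. It expected C1-C6 to be long at that point. It expected C1-N4 to be stretched moderately beyond its length in the reactant. The forecaster reasoned that the nitrile would be the much more stable side and that the transition state should then come before the midpoint. It expected the old bond to be only partly broken and the new bond to be far from formed. The forecaster concluded that the transition state would be early.

We set the forecast aside now and turn to the calculation. First we fix the convention: energies are given in electronic energy with zero-point energy at ωB97M-V/def2-TZVP//B3LYP-D3(BJ)/def2-SVP in the gas phase, unless something else is named, and a barrier is counted from the reactant at its lowest located minimum.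

We begin with the two ends of the step, which stand apart by a -19.0 kcal/mol reaction energy in electronic energy with zero-point energy between the separate, relaxed molecules of the two sides at ωB97M-V/def2-TZVP//B3LYP-D3(BJ)/def2-SVP in the gas phase.

Between those ends the calculation finds a barrier of 36.3 kcal/mol in electronic energy with zero-point energy above the reactant at its lowest located minimum at ωB97M-V/def2-TZVP//B3LYP-D3(BJ)/def2-SVP in the gas phase.

The blind forecast of 39.0 kcal/mol for the barrier in electronic energy with zero-point energy above the reactant at its lowest located minimum at ωB97M-V/def2-TZVP//B3LYP-D3(BJ)/def2-SVP in the gas phase was 2.7 kcal/mol too high.

As for the course of the path, along the path the bonds change in one stage.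

Let us write the lengths on the board, beginning with C1-C6 measuring 1.44 Å at the product end of the path.

Beside it goes C1-C6 measuring 1.64 Å at the transition state.

The forecast of 1.95 Å for C1-C6 was 0.31 Å too long.

For the other bond we write C1-N4 measuring 1.38 Å at the reactant end of the path and then C1-N4 measuring 1.76 Å at the transition state.

The forecast of 1.78 Å for C1-N4 was 0.02 Å too long, which counts as a hit.

Now the bonding itself, where by bond order is meant the Wiberg bond order in the IAO basis, by charge the IAO charge, at B3LYP-D3(BJ)/def2-SVP.

The optimised saddle point has C1-C6 with a bond order of 0.67 at the transition state and C1-N4 with a bond order of 0.47.

On our scale, C1-C6 stands at 61% of its change in bond order, and C1-N4 stands at 57% of its change in bond order.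

The two forming and breaking bonds have made 59% of their change in bond order on average.

On the position of the saddle point along the path, the blind forecast that the transition state would be early does not hold: the transition state is central.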